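The forecaster had the two drawn structures, the list of bonds that change, the method and the medium, and nothing else. No energy, no distance and no bond order from the calculation was on view. So let us begin where the forecaster began, with the drawings.

The starting material is `C[C:4](=[C:1]=N)/[CH:6]=[CH:3]\O`. It is an open chain of four carbons. C3 carries the hydroxyl group and is doubly bonded to C6. C6 is singly bonded to C4, which carries the methyl group. C4 is doubly bonded to C1, and C1 is in turn doubly bonded to a terminal nitrogen that bears one hydrogen. The product is `[H]/N=[C:1]1\[C:4](C)=[CH:6][CH:3]1O`, a ring of four carbons. C3-C1 forms, and that is the only new bond. C4-C1 drops to a single bond, C4-C6 rises to a double bond, and C3-C6 drops to a single bond. The nitrogen stays doubly bonded to C1 and now hangs outside the ring. C3 ends up with four single bonds, one of them still to the hydroxyl group. Nothing leaves the molecule and nothing is added to it.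

The forecaster reasoned that this is a ring closure of a four-carbon conjugated chain. It would ordinarily cost energy to close such a chain, the forecaster thought, but here the cumulated unit at C1 should be traded for an ordinary imine. The forecaster expected that trade to make the closure more favourable and to keep the barrier down. The forecaster argued, mistakenly, that the hydroxyl group should push electron density onto C3; in an enol it enriches the far carbon, here C6. The forecaster pictured the nitrogen polarising the cumulated unit so that C1 would be the receiving end. In the forecaster's view this push and pull should bring the barrier down further.

On the geometry, the forecaster reasoned that the two chain ends would have to twist toward each other while the new bond was still long. The forecaster thought the cost would lie mainly in that twisting rather than in the bond making. The forecaster assumed a typical separation in the open chain and a normal single bond in the ring. A distance between those two should then place the saddle point about midway, the forecaster concluded.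

Now to the computed path. As to its outline, the path has a single stage, and at the saddle point the reacting atoms form a ring of four atoms, with a single imaginary frequency of 694i cm-1. The optimised saddle point has C3-C1 measuring 2.12 Å at the transition state, against C3-C1 measuring 1.54 Å at the product end of the path. For that distance, the blind forecast of 2.15 Å for C3-C1 at the transition state was 0.03 Å too long, which counts as a hit.

How far have the four bonds come at that point? A word on definitions: the bond orders are of Wiberg's kind, in the IAO basis and the charges are IAO charges, at B3LYP-D3(BJ)/def2-SVP. The calculation finds C3-C1 with a bond order of 0.44 at the transition state, and C3-C1 has covered 43% of the way to its product bond order. Around the rest of the chain there are C4-C1 with a bond order of 1.37, C4-C6 with a bond order of 1.39 and C3-C6 with a bond order of 1.34. The blind forecast that the transition state would be central holds: the saddle point is central.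

That leaves the energies, and a convention comes with them: energies are given in electronic energy at M06-2X/def2-TZVP//B3LYP-D3(BJ)/def2-SVP in the gas phase, unless something else is named, and a barrier is counted from the minimum at the reactant end of the path. Between the open chain and the ring there is a reaction energy in electronic energy between the minima at the two ends of the path at M06-2X/def2-TZVP//B3LYP-D3(BJ)/def2-SVP in the gas phase that comes to 0.0 kcal/mol. Two other methods were tried on the same geometries. One returns a barrier of 44.1 kcal/mol in electronic energy above the minimum at the reactant end of the path at B3LYP-D3(BJ)/def2-SVP in the gas phase. The other returns a barrier of 44.1 kcal/mol in electronic energy above the minimum at the reactant end of the path at ωB97M-V/def2-TZVP//B3LYP-D3(BJ)/def2-SVP in the gas phase. The climb to the saddle point comes out as a barrier of 45.5 kcal/mol in electronic energy above the minimum at the reactant end of the path at M06-2X/def2-TZVP//B3LYP-D3(BJ)/def2-SVP in the gas phase. Against this number, the blind forecast of 27.0 kcal/mol for the barrier in electronic energy above the minimum at the reactant end of the path at M06-2X/def2-TZVP//B3LYP-D3(BJ)/def2-SVP in the gas phase was 18.5 kcal/mol too low.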